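`c1ccc(c([C:2](=[CH2:5])n2ccc(cc2)=O)c1)OC[C@@H](CNC(C)C)O.C1C[CH:3]CCC1`

At the saddle point, how far does C3 stand from C5?

The reaction as drawn is `c1ccc(c([C:2](=[CH2:5])n2ccc(cc2)=O)c1)OC[C@@H](CNC(C)C)O.C1C[CH:3]CCC1>>C1CCC[CH:3](C1)[CH2:5][C:2](n1ccc(cc1)=O)c1ccccc1OC[C@@H](CNC(C)C)O`. The change drawn is an attack of a carbon radical at the methylene carbon of a vinyl arene.

What must change between the two sides? One bond forms, C5-C3, and no drawn bond breaks. The double bond C5-C2 drops to a single bond. In the product, the unpaired electron is drawn on C2.

Which groups sit at the reacting atoms? C3 is the carbon of the cyclohexyl radical that carries the unpaired electron. C5 is the methylene end of the substrate and bears two hydrogens. C2 carries a benzene ring and a ring nitrogen. That nitrogen belongs to a six-membered ring with a carbonyl group opposite it. The benzene ring bears, on the neighbouring carbon, an ether oxygen, and the side chain beyond that oxygen holds a hydroxyl group and a secondary amine.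

Two lengths need to be known, and the double bond gives the reference. The calculation gives C5-C2 at 1.33 Å at the path's reactant end. What does the saddle point look like? The optimised structure shows C5-C3 measuring 2.30 Å at the saddle, with a C5-C2 distance of 1.36 Å in the transition state. And on the other side of the transition state? There stand C5-C3 at 1.55 Å at the end of the path and C5-C2 at 1.50 Å at the product end.

What remains is the energy. For all energies here, energies are gas-phase free energy (low modes after Grimme, 298 K, 1 atm), counted from the two partners' complex. Both geometries and energies come from a neural network potential, OrbMol v2.

How high is the climb to the transition state? This addition has a barrier of 8.6 kcal/mol. And where does the step land? The computed step comes out with a reaction energy of -20.2 kcal/mol from start to end of the path. The barrier is counted from a single conformer and arrangement of the partners, and a lower one is not ruled out. The potential approximates ωB97M-V in def2-TZVPD.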